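Which bonds have to be made and broken in `[CH3:3][OH:4].COC[C:5](c1ccccc1Cl)=[O:1]>>[CH2:3]=[O:4].COC[C@@H:5](c1ccccc1Cl)[OH:1]`, between which named atoms, and what stands at the reacting atoms?

The step drawn here, read from left to right, is an uncatalysed transfer of two hydrogens from an alcohol to a carbonyl group.

H3-C5 and H4-O1 have to be made; H3-C3 and O4-H4 have to be broken. The alcohol is methanol, `[CH3:3][OH:4]`: C3 is its methyl carbon, carrying H3 and two other hydrogens, and O4 is its hydroxyl oxygen, carrying H4. The carbonyl partner is the ketone `COC[C:5](=[O:1])c1ccccc1Cl`, with C5 as the carbonyl carbon and O1 as the carbonyl oxygen. Besides O1, C5 bears a methoxymethyl group and a benzene ring, and a chlorine stands on the ring carbon next to the one bonded to C5. C3-O4 rises to a double bond. That side ends as formaldehyde, `[CH2:3]=[O:4]`, with C3 as a methylene carbon. C5-O1 drops to a single bond. The other side ends as the alcohol `COC[C@H:5]([OH:1])c1ccccc1Cl`, in which O1 is a hydroxyl oxygen carrying the former H4, and C5, carrying H3, is drawn with one defined configuration.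

Every barrier here is an electronic energy at B3LYP-D3(BJ)/def2-SVP; each barrier stands above the separated molecules; nothing was optimised in a solvent model: the gas-phase geometries are kept, and the energy in such a model is computed on them as they are. The barrier of this step is 25.2 kcal/mol in a conductor-like polarizable continuum model of acetonitrile, 24.5 kcal/mol in the SMD (solvation model based on density) continuum model of acetonitrile: the change of model shifts the barrier by -0.7 kcal/mol. In the class as counted, 249 steps, a median shift of -0.8 kcal/mol is found, and a span of -1.0 kcal/mol to -0.5 kcal/mol for eight of ten; this step belongs to those counted and lies within that span. Turning to a further step of this class, the estimate of the barrier in the SMD model of acetonitrile is the value in the conductor-like model of acetonitrile less 0.8 kcal/mol, in most cases within 0.3 kcal/mol, the span's greatest distance from the median; the margin is as wide as the shift scatters in the class and says nothing of a model's accuracy. On the present step 25.2 kcal/mol less 0.8 kcal/mol comes out at 24.4 kcal/mol, beside 24.5 kcal/mol computed in the SMD model of acetonitrile, so that 0.1 kcal/mol lies between the two, inside the margin; the barrier in the conductor-like model of acetonitrile, left as it is, lies 0.7 kcal/mol from the value computed in the SMD model of acetonitrile.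

How often such an estimate holds was counted on some computed cases of the class; for further cases it may hold less often.

On the same geometries the more reliable ωB97M-V/def2-TZVP puts this step's gas-phase barrier 9.0 kcal/mol higher than B3LYP-D3(BJ)/def2-SVP does.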